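`C[C:4](=[O:5])[C:9](C(F)(F)F)=[C:10]=[O:3].[CH2:1]=[O:8]>>C[C:4]1=[C:9](C(F)(F)F)[C:10](=[O:3])[O:8][CH2:1][O:5]1`

`C[C:4](=[O:5])[C:9](C(F)(F)F)=[C:10]=[O:3].FC(F)(F)[CH:1]=[O:8]>>C[C:4]1=[C:9](C(F)(F)F)[C:10](=[O:3])[O:8][C@@H:1](C(F)(F)F)[O:5]1`

The two reactions shown share their class: either one, taken from left to right as drawn, is a [4+2] cycloaddition of an alpha-oxoketene with a carbonyl compound to a 1,3-dioxin-4-one.

The single change between the two structures is the group on C1: a hydrogen atom in the hydrogen member, a trifluoromethyl group in the trifluoromethyl member. The left-hand side of each reaction holds two molecules. One is the alpha-oxoketene, in which C9 bears a trifluoromethyl group of its own and links the ketene carbon C10 with the carbonyl carbon C4; C4 carries a methyl group and O5. The other is the carbonyl compound, with a double bond between C1 and O8. The right-hand side of each reaction holds one molecule, a six-membered ring with two oxygen atoms in it.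

Two bonds form in both members. O5-C1 forms between the oxygen of the alpha-oxoketene's carbonyl group and the carbon of the carbonyl compound, and C10-O8 forms between the ketene carbon and the oxygen of the carbonyl compound. Three double bonds are gone: O5-C4 drops to a single bond, C9-C10 drops to a single bond, and C1-O8 drops to a single bond. C4-C9 rises to a double bond. In the ring, C1 stands between O5 and O8.

The changed group sits on C1 on each side: on the left-hand side on the carbon of the double bond to O8, on the right-hand side on the ring carbon. C1 is itself an atom whose bonds change, so the group stands on such an atom on both sides.

What is compared throughout is the reaction energy at B3LYP-D3(BJ)/def2-SVP in the gas phase; neither kind of energy has structures of its own: structures and harmonic frequencies are those of B3LYP-D3(BJ)/def2-SVP; lower means further towards the negative; at 1.0 kcal/mol or less apart, two reaction energies are too close to call; a reaction energy is, for both members, the difference between the separate, relaxed molecules of the two sides, left-hand side subtracted from right-hand side; the conditions behind a free energy are an ideal gas at 1 atm for each molecule, and 298.15 K; where two molecules become one, the free motion of two is traded for vibration in one, and the entropy so lost puts the reaction energy in free energy above the electronic one.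

In electronic energy, -36.0 kcal/mol is computed as the reaction energy of the hydrogen member, -34.4 kcal/mol as that of the trifluoromethyl member; the difference comes to 1.6 kcal/mol, and the lower value belongs to the hydrogen member.

The hydrogen member's reaction energy in free energy amounts to -17.2 kcal/mol, the trifluoromethyl member's to -15.4 kcal/mol, so that the hydrogen member lies 1.8 kcal/mol lower.

The difference, the trifluoromethyl member's reaction energy less the hydrogen member's, is what a formal exchange would cost or give: the trifluoromethyl member's reaction forwards together with the hydrogen member's backwards.

The step from electronic energy to free energy changes the reaction energy of the hydrogen member by +18.8 kcal/mol and that of the trifluoromethyl member by +19.0 kcal/mol; the difference reads +1.6 kcal/mol in electronic energy and +1.8 kcal/mol in free energy and so changes by 0.2 kcal/mol.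

Within the class (824 counted pairs from 468 reactions), signs aside, the median is 19.7 kcal/mol for a reaction energy's shift and 0.4 kcal/mol for a difference's change, and 0.8 kcal/mol bounds the change in eight pairs out of ten; for the 551 pairs that can be ranked in electronic energy, the ranking in free energy is the same in 498, reversed in 3 and too close to call in 50; this pair was itself counted.

For one more pair from the class, the difference in electronic energy is kept as the estimate in free energy, with 0.8 kcal/mol either way covering eight cases out of ten; of the 551 ranked pairs the ranking survives in 498; for a single reaction energy the median shift is 19.7 kcal/mol, two times the difference's 0.4 kcal/mol or more; what is measured is the change of the kind of energy, not the error of the harmonic treatment.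

For this pair the rule is off by 0.2 kcal/mol, a miss within the 0.8 kcal/mol that covers eight pairs in ten; the ranking is the same both times: the hydrogen member lies lower in electronic energy and in free energy.

How often such an estimate holds was counted on some computed cases of the class; for further cases it may hold less often.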